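Step for these notes: `CS/[CH:5]=[CH:4]/C.C[C:7](=[O:8])[O:9][OH:1]>>CS[C@@H:5]1[C@@H:4](C)[O:1]1.C[C:7]([OH:8])=[O:9]`. As drawn, from left to right, this step is an epoxidation of an alkene by a peracid (the Prilezhaev reaction).

Bonds to make: C4-O1, C5-O1 and H1-O8. Bonds to break: O1-H1 and O1-O9. Two molecules stand on the left. One is propenyl methyl sulfide, an alkene drawn trans, with its double bond between C4 and C5. C4 carries a methyl group and one hydrogen. C5 carries one hydrogen and the methylthio group, attached through sulfur. The other molecule is peracetic acid: C7 has a methyl group, a double bond to O8 and a single bond to O9, and the chain runs on from O9 to O1 and ends at H1. Two molecules stand on the right as well. One is the epoxide, where O1 passes from O9 to the two alkene carbons, and C4, C5 and O1 make a three-membered ring. C4-C5 drops to a single bond. In that ring, C5 bears the sulfur and C4 the methyl group. The other is acetic acid, where H1 passes from O1 to O8. C7-O8 drops to a single bond, and O9-C7 rises to a double bond. O8 is now the hydroxyl oxygen and O9 the carbonyl oxygen.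

Both levels are run on one set of geometries, from B3LYP-D3(BJ)/def2-SVP; each reaction energy is taken between the separate, relaxed molecules of the two sides; the energies are electronic, in the gas phase. At B3LYP-D3(BJ)/def2-SVP this step's reaction energy is -47.2 kcal/mol; at ωB97M-V/def2-TZVP it is -50.0 kcal/mol: a shift of -2.8 kcal/mol. For this class (503 counted steps), the shift has a median of -2.0 kcal/mol, eight of ten from -2.8 kcal/mol to -1.4 kcal/mol; among those counted, this step lies at the lower end of that span. On a further step of the class, the estimate of the reaction energy at ωB97M-V/def2-TZVP is the value at B3LYP-D3(BJ)/def2-SVP less 2.0 kcal/mol; the margin is 0.8 kcal/mol, as far as that span reaches from the median; the margin tells how well the one level can stand in for the other in this class, not how accurate either is. On this step: -47.2 kcal/mol less 2.0 kcal/mol gives -49.2 kcal/mol, where ωB97M-V/def2-TZVP gives -50.0 kcal/mol; the difference, 0.8 kcal/mol, is inside the margin.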